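`COC[C@@H:5]1[C:6](=O)[C:1](C)=[C:8]1C`

What has to be made and broken between C5, C6, C1 and C8 in `COC[C@@H:5]1[C:6](=O)[C:1](C)=[C:8]1C>>COC/[CH:5]=[C:8](\C)[C:1](C)=[C:6]=O`, and how far is the barrier of this step corrected?

The step drawn here, read from left to right, is an electrocyclic ring opening of a cyclobutenone to a vinylketene.

Nothing has to be made between atoms that were apart, and one bond has to be broken: C6-C5. The other changes are changes of order on bonds that are already there, so let us place those bonds in the reactant.

The drawn ring holds four carbon atoms: C5 is joined to C6, C6 to C1, C1 to C8, and C8 back to C5. C6 is the carbonyl carbon, with its oxygen doubly bonded. C1 and C8 share the double bond of the ring, and each of them bears a methyl group. C5 is the saturated ring carbon, a stereocentre that bears a hydrogen and a methoxymethyl group.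

Now the changes themselves. C6-C5 breaks, and the ring is open. C6-C1 rises to a double bond, C8-C5 rises to a double bond, and C1-C8 drops to a single bond.

The product is an open chain. New in it is the ketene unit, with cumulated double bonds running from C1 through C6 to the oxygen, so that C6 now has C1 and the oxygen as its two neighbours. Also new is the double bond C8-C5, across which the methoxymethyl group on C5 and the methyl group on C8 stand cis as drawn. C5 is no longer a stereocentre and keeps its hydrogen.

Both barriers count from the reactant at its lowest located minimum, at B3LYP-D3(BJ)/def2-SVP in the gas phase, with geometries and harmonic frequencies of that level; in this class one molecule passes through the saddle point.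

Added here is the change in zero-point energy, the energy that a molecule's vibrations keep even at absolute zero.

A correction of -1.9 kcal/mol leads from 28.2 kcal/mol in electronic energy to 26.3 kcal/mol with zero-point energy.

Four in five of 606 counted reactions of the class show a correction from -1.9 kcal/mol to -1.5 kcal/mol, median -1.7 kcal/mol.

Among these reactions a correction of -1.7 kcal/mol brought the electronic barrier to the one with zero-point energy, within a margin of 0.2 kcal/mol, in at least four cases in five.

Here: 26.5 kcal/mol with the median correction, 26.3 kcal/mol by the calculation: 0.2 kcal/mol apart, inside the margin.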